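I begin with what the forecaster had. It saw the structures and the bonds that change. It saw no energy and no distance from the calculation. I write the step down as drawn: `CO[c:7]1ccc(S(ON2C(=O)CCC2=O)(=O)=O)[cH:6][cH:4]1.F[C:2](F)F>>F[C:2](F)(F)[C@@H:4]1[CH:6]C(=CC=[C:7]1OC)S(=O)(=O)ON1C(CCC1=O)=O`. The drawing shows an addition of a small carbon radical to a ring carbon of a six-membered aromatic ring.

I read the drawing myself before I go on. C7 carries the methoxy group. C4 is the ring carbon bonded to C7 and to C6. C2 is the carbon of the trifluoromethyl radical. One new bond forms, C4-C2. In the product C4 carries a hydrogen and the trifluoromethyl group. C4-C6 falls to a single bond in the drawing, and so does C7-C4. C6 is drawn as the radical carbon. I commit to that reading.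

Now I retell the forecaster's reasoning. The forecaster pictured the trifluoromethyl radical as strongly electrophilic and reactive. The forecaster reasoned that the addition is substantially exothermic because a strong bond forms. The forecaster concluded that the transition state should be early. The forecaster argued that the methoxy group helps the ortho carbon C4 through charge transfer from ring to radical. The forecaster judged that the sulfonate group withdraws electron density and offsets part of that benefit. The forecaster thought its effect at C4 should be moderate because it stands meta to that carbon. The two influences were expected to compete roughly, with the methoxy group acting more directly at this site. It expected a positive barrier. It also expected a long forming bond, well beyond a normal single bond.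

Now I turn to the calculation. The measure is gas-phase electronic energy, from the separated molecules. Energies and geometries were computed with the neural network potential OrbMol v2.

I take the overall energy of the step. This step has a reaction energy of -23.2 kcal/mol between the separated, relaxed molecules of the two sides.

How high is the climb? The step needs a barrier of 3.0 kcal/mol. The blind guess of 3.0 kcal/mol for the barrier is exactly the calculated value. The barrier belongs to a single starting conformer.

I go to the geometry, one bond at a time. The ring bond C4-C6 comes next. The structures give C4-C6 of length 1.38 Å at the path's reactant end, a C4-C6 distance of 1.40 Å at the saddle and a C4-C6 distance of 1.50 Å at the product end. I do the same for the other ring bond. The computation finds C7-C4 measuring 1.40 Å in the path's first minimum, a C7-C4 distance of 1.42 Å at the saddle and a C7-C4 distance of 1.50 Å at the path's end.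

The new bond remains. The product has a C4-C2 length of 1.54 Å at the product end of the path, and the saddle point has C4-C2 measuring 2.20 Å in the transition structure. The guess of 2.35 Å for C4-C2 is 0.15 Å longer than the calculated value. The potential was fitted to ωB97M-V with def2-TZVPD. The energy of the separated reactants was raised by four tenths of a kcal/mol, a shift fitted to DFT on like steps.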